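What changes in `CC[B:3](CC)[CH2:1][C:7](c1ccncc1)=[O:8]>>CC[B:3](CC)[O:8][C:7](c1ccncc1)=[CH2:1]`, and how far does the barrier of this step depend on the way it is computed?

B3-O8 has to form and B3-C1 has to break. The step drawn here, read from left to right, is a 1,3-shift of boron from carbon to oxygen in an alpha-boryl ketone. Take the reactant, `CC[B:3](CC)[CH2:1][C:7](c1ccncc1)=[O:8]`, from the boron end. B3 carries two ethyl groups, and C1 is its third neighbour. C1 is a methylene carbon, bonded to B3 and to the carbonyl carbon C7. C7 holds O8 by a double bond and also carries a pyridine ring, attached through the ring carbon opposite the ring nitrogen. O8 has no other neighbour, so B3, C1, C7 and O8 make a chain of four atoms with boron at one end and oxygen at the other. In the product, `CC[B:3](CC)[O:8][C:7](c1ccncc1)=[CH2:1]`, C1-C7 rises to a double bond and C7-O8 drops to a single bond. O8 now links B3 to C7, and C1 is a terminal methylene end that has lost its bond to boron.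

Counted from the reactant at its lowest located minimum: electronic energies, gas phase, geometries from B3LYP-D3(BJ)/def2-SVP throughout. Between M06-2X/def2-TZVP and ωB97M-V/def2-TZVP this step's barrier moves by +0.7 kcal/mol: from 7.8 kcal/mol to 8.5 kcal/mol. In its class the 88 steps computed alike have a median move of +0.5 kcal/mol; between +0.1 kcal/mol and +1.0 kcal/mol fall eight of ten moves: this step lies inside that span. Little comes from the class's median move, +0.5 kcal/mol, so look to the allowance; take what M06-2X/def2-TZVP gives for the barrier of a next step computed alike, add the class's median, and the result estimates the ωB97M-V/def2-TZVP barrier within an allowance of 0.5 kcal/mol: for eight of ten or more of the counted steps the allowance was enough. This step's own barriers, 7.8 kcal/mol at M06-2X/def2-TZVP and 8.5 kcal/mol at ωB97M-V/def2-TZVP, differ by 0.7 kcal/mol; with the median added the sum reads 8.3 kcal/mol and misses by 0.2 kcal/mol: within the allowance. This step belongs to the 88 steps counted.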